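An azide that carries a cyanomethyl group meets an N-vinyl acetamide, and the product as drawn is a five-membered ring holding three nitrogens and two carbons: `N#CC[N:5]=[N+:6]=[N-:9].CC(=O)N[CH:3]=[CH2:8]>>CC(=O)N[C@H:3]1[N:9]=[N:6][N:5](CC#N)[CH2:8]1`. Two bonds form, N5-C8 and N9-C3.

For the azide and the alkene, the reactant end of the path is one complex in which the two partners lie side by side.

Atom by atom, the IAO charge, at B3LYP-D3(BJ)/def2-SVP, in e at the reactant end of the path, then at the transition state, then at the product end: N5 -0.29, -0.19, -0.10; N6 0.34, 0.19, 0.00; N9 -0.18, -0.18, -0.21; C8 -0.33, -0.26, -0.18; C3 -0.04, -0.06, 0.06.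

N6 is the central nitrogen of the azide, drawn with a formal positive charge between its two nitrogen neighbours, and the largest shift toward negative charge among the labelled atoms on the way to the transition state is N6's: 0.15 e.

N5 is the azide nitrogen bonded to the methylene of the cyanomethyl group, and the largest shift toward positive charge among the labelled atoms on the way to the transition state is N5's: 0.10 e.

Bond by bond, the Wiberg order (IAO basis, at B3LYP-D3(BJ)/def2-SVP) at the reactant end of the path, the transition state, the product end: N5-C8 0.00, 0.38, 0.97; N9-C3 0.00, 0.33, 0.95; N5-N6 1.52, 1.39, 1.16; C8-C3 1.88, 1.50, 0.98; N6-N9 2.32, 2.12, 1.80.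

The synchronicity at the transition state is 0.93: it is counted only over the bonds that form or break (N5-C8 and N9-C3), not over those that only change their order, and 1 would mean that all of them have gone through the same share of their change in bond order.

N9-C3 and N5-C8 make up 52% and 48% of the stretching of the two forming bonds in the transition state's imaginary mode (430i cm-1): about even shares.

Added up over the changing bonds that end at one atom, the Wiberg orders at the reactant end of the path, at the transition state and at the product end come to: N6 (N5-N6 and N6-N9): 3.84, 3.51, 2.96, at the transition state neither lowest nor highest by as much as 0.10; N5 (N5-C8 and N5-N6): 1.52, 1.77, 2.13, at the transition state neither lowest nor highest by as much as 0.10.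

For the closing of the ring of five reacting atoms the calculation gives a barrier in electronic energy above the separated molecules at ωB97M-V/def2-TZVP//B3LYP-D3(BJ)/def2-SVP in the gas phase that comes to 19.1 kcal/mol.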